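The bonds to make and break can be read off the drawing `O=[C:2]=[C:8](Cl)Cl.CCC(=O)[C:5]#[C:3]CC>>CCC(=O)[C:5]1=[C:3](CC)[C:8](Cl)(Cl)[C:2]1=O`. C8-C3 forms and C2-C5 forms. C8-C2, drawn double on the left, drops to a single bond, and C5-C3, drawn triple on the left, stands double on the right. As drawn, from left to right, this step is a [2+2] cycloaddition of a ketene with an alkyne to a cyclobutenone. Partner A is `O=[C:2]=[C:8](Cl)Cl`, which bears C2 and C8, and partner B is `CC[C:3]#[C:5]C(=O)CC`, which bears C3 and C5.

What sits on the reacting atoms? C8 bears two chlorine atoms, and C2 bears the oxygen, which stays on it as a carbonyl oxygen in the product. C3 bears an ethyl group. C5 bears a carbonyl group with an ethyl group of its own. The two ends of the alkyne differ, and so do the two ends of partner A. Do the two new bonds grow at one pace? Which partner hands electrons to the other? How high is the climb, and where does it end?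

Take the pace of the new bonds. The optimised transition state has lengths of 2.83 Å for C8-C3 and 1.83 Å for C2-C5 at the transition state. For scale, the finished ring has a C8-C3 distance of 1.52 Å at the product end of the path and a C2-C5 distance of 1.49 Å.

Bond orders are the second measure, and here by bond order is meant the Wiberg bond order in the IAO basis, by charge the IAO charge, at B3LYP-D3(BJ)/def2-SVP. The bond order of C2-C5 at the transition state, 0.45, is larger than that of C8-C3, 0.09. C2-C5 stands at 44% of its change in bond order at the transition state, and C8-C3 stands at 8% of its change in bond order. C2-C5 is further along than C8-C3 at the transition state.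

And the old multiple bonds? They stand at a bond order of 1.47 for C8-C2 at the transition state and a bond order of 2.29 for C5-C3.

Where on the path does this point lie? The two forming bonds have made 26% of their change in bond order on average, and the transition state is early.

Which partner gives electrons in this encounter? In the calculation, partner B has given up 0.29 e of charge at the transition state, and partner A has taken up 0.29 e of charge at the transition state. The frontier orbitals offer two pairings, and the gap from the HOMO of partner A to the LUMO of partner B at B3LYP-D3(BJ)/def2-SVP, 5.1 eV, is larger than the gap from the HOMO of partner B to the LUMO of partner A at B3LYP-D3(BJ)/def2-SVP, 4.5 eV.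

Now the energy of the step. What follows is electronic energy at PBE0-D3(BJ)/def2-TZVP on geometries from B3LYP-D3(BJ)/def2-SVP in the gas phase, with each barrier counted from the separated molecules, wherever nothing else is named. How high is the climb? The calculation gives a barrier of 6.8 kcal/mol at PBE0-D3(BJ)/def2-TZVP//B3LYP-D3(BJ)/def2-SVP in the gas phase, in electronic energy, above the separated molecules. Beside it stands a barrier of 6.9 kcal/mol at B3LYP-D3(BJ)/def2-SVP in the gas phase, in electronic energy, above the separated molecules.

What does it cost to bend each partner into its shape at the saddle point, and what comes back once the two interact? The electronic distortion energy of partner A at B3LYP-D3(BJ)/def2-SVP in the gas phase, 23.3 kcal/mol, is larger than that of partner B, 4.7 kcal/mol. The 23.3 kcal/mol of electronic energy to distort partner A, the 4.7 kcal/mol of electronic energy to distort partner B and the electronic interaction energy of -21.1 kcal/mol between them add up to the barrier of 6.9 kcal/mol in electronic energy above the separated molecules at B3LYP-D3(BJ)/def2-SVP in the gas phase.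

Where does the step end? The product `CCC(=O)C1=C(CC)C(Cl)(Cl)C1=O` stands at the close, with a -63.1 kcal/mol reaction energy at PBE0-D3(BJ)/def2-TZVP//B3LYP-D3(BJ)/def2-SVP in the gas phase, in electronic energy, between the separate, relaxed molecules of the two sides.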